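`FC(F)(F)/[CH:9]=[CH:3]/[CH:1]=[CH2:8].FC(F)[CH:5]=[O:6]`

The trifluoromethyl group sits on C9, one end of the diene `[CH2:8]=[CH:1]/[CH:3]=[CH:9]/C(F)(F)F`, and the other end, C8, is an unsubstituted methylene. In the aldehyde `[O:6]=[CH:5]C(F)F` the difluoromethyl group sits on the carbonyl carbon C5, which is joined to O6. The step as drawn is `FC(F)(F)/[CH:9]=[CH:3]/[CH:1]=[CH2:8].FC(F)[CH:5]=[O:6]>>FC(F)[C@H:5]1[CH2:8][CH:1]=[CH:3][C@@H:9](C(F)(F)F)[O:6]1`.

As drawn, from left to right, this step is a hetero-Diels-Alder reaction of a diene with a heterodienophile.

C8-C5 and C9-O6 are the two new bonds. C5-O6, C8-C1 and C3-C9 each drop to a single bond, and C1-C3 rises to a double bond. The product is a six-membered ring containing O6.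

The forecaster reasoned that a carbonyl partner needed an electron-rich diene to donate into its antibonding orbital. The forecaster reasoned that the trifluoromethyl group deactivated the diene and that the difluoromethyl group depleted the aldehyde further. The forecaster concluded that both partners were electron-poor and that the transition state would gain little from charge transfer. From these structures one would expect a barrier above that of a simple diene adding to an aldehyde. The forecaster reasoned that two pi bonds, one of them a strong carbon-oxygen pi bond, were exchanged for two sigma bonds. It expected the step to release energy, though less than an all-carbon cycloaddition would.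

Unless something else is named, an energy here is an electronic energy at ωB97M-V/def2-TZVP on geometries from B3LYP-D3(BJ)/def2-SVP in the gas phase and a barrier is counted from the separated molecules.

The calculation gives a 21.3 kcal/mol barrier in electronic energy above the separated molecules at ωB97M-V/def2-TZVP//B3LYP-D3(BJ)/def2-SVP in the gas phase. The blind forecast of 31.0 kcal/mol for the barrier in electronic energy above the separated molecules at ωB97M-V/def2-TZVP//B3LYP-D3(BJ)/def2-SVP in the gas phase came out 9.7 kcal/mol too high.

The same saddle point carries other numbers when the kind of energy is varied. The zero-point term brings a 23.4 kcal/mol barrier in electronic energy with zero-point energy above the separated molecules at ωB97M-V/def2-TZVP//B3LYP-D3(BJ)/def2-SVP in the gas phase.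

The enthalpy of activation is the difference in heat content between the saddle point and the separated molecules, thermal motion included.

On that footing the step has a 22.4 kcal/mol barrier in enthalpy above the separated molecules at ωB97M-V/def2-TZVP//B3LYP-D3(BJ)/def2-SVP in the gas phase. Turning to free energy brings a 37.2 kcal/mol barrier in free energy (harmonic, 1 atm) above the separated molecules at ωB97M-V/def2-TZVP//B3LYP-D3(BJ)/def2-SVP in the gas phase. The low-mode treatment replaces this with a 37.8 kcal/mol barrier in free energy (low modes after Grimme, 1 atm) above the separated molecules at ωB97M-V/def2-TZVP//B3LYP-D3(BJ)/def2-SVP in the gas phase. A change of standard state leads to a 35.3 kcal/mol barrier in free energy (harmonic, 1 M) above the separated molecules at ωB97M-V/def2-TZVP//B3LYP-D3(BJ)/def2-SVP in the gas phase. The low-mode treatment at that same standard state brings a 35.9 kcal/mol barrier in free energy (low modes after Grimme, 1 M) above the separated molecules at ωB97M-V/def2-TZVP//B3LYP-D3(BJ)/def2-SVP in the gas phase.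

The method can be varied as well, with the structures left as they are. Keeping the structures of the saddle point and of the minima on both sides as B3LYP-D3(BJ)/def2-SVP gave them, the barrier in electronic energy above the separated molecules in the gas phase is 14.6 kcal/mol at B3LYP-D3(BJ)/def2-SVP, 21.0 kcal/mol at M06-2X/def2-TZVP, 17.1 kcal/mol at PBE0-D3(BJ)/def2-TZVP, 23.2 kcal/mol at ωB97X-D/def2-TZVP and 21.3 kcal/mol at ωB97M-V/def2-TZVP.

Each of the other levels can be set beside the one that produced the geometries. Set against B3LYP-D3(BJ)/def2-SVP, PBE0-D3(BJ)/def2-TZVP//B3LYP-D3(BJ)/def2-SVP raises the barrier, counted from the separated molecules, by 2.5 kcal/mol; both barriers are in electronic energy in the gas phase. Likewise, set against B3LYP-D3(BJ)/def2-SVP, M06-2X/def2-TZVP//B3LYP-D3(BJ)/def2-SVP raises the barrier, counted from the separated molecules, by 6.4 kcal/mol; both barriers are in electronic energy in the gas phase. Finally, set against B3LYP-D3(BJ)/def2-SVP, ωB97X-D/def2-TZVP//B3LYP-D3(BJ)/def2-SVP raises the barrier, counted from the separated molecules, by 8.6 kcal/mol; both barriers are in electronic energy in the gas phase.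

Past the saddle point lies the ring. The step closes with a reaction energy that comes to -30.6 kcal/mol in electronic energy between the minima at the two ends of the path at ωB97M-V/def2-TZVP//B3LYP-D3(BJ)/def2-SVP in the gas phase. The geometry calculation records a reaction energy that comes to -29.7 kcal/mol in electronic energy between the minima at the two ends of the path at B3LYP-D3(BJ)/def2-SVP in the gas phase. The separated species show a reaction energy that comes to -33.5 kcal/mol in electronic energy between the separate, relaxed molecules of the two sides at ωB97M-V/def2-TZVP//B3LYP-D3(BJ)/def2-SVP in the gas phase. The blind forecast of -17.0 kcal/mol for the reaction energy in electronic energy between the separate, relaxed molecules of the two sides at ωB97M-V/def2-TZVP//B3LYP-D3(BJ)/def2-SVP in the gas phase came out 16.5 kcal/mol too high.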